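Bonds to account for in `CCO[C:2]1=[CH:5][CH2:12][CH2:10][CH:13]=[C:4]1C.Cl[C:11]#[CH:3]>>CCO[c:2]1[cH:5][cH:12][cH:10][cH:13][c:4]1C.Cl[CH:11]=[CH2:3]`: H12-C3 and H10-C11 form, H12-C12 and C10-H10 break. The step drawn here, read from left to right, is a transfer of two hydrogens from a cyclohexadiene to an alkyne, drawn as one step. The cyclohexadiene `CCO[C:2]1=[CH:5][CH2:12][CH2:10][CH:13]=[C:4]1C` is a six-membered ring of C2, C5, C12, C10, C13 and C4, with its double bonds at C2-C5 and C13-C4. C2 carries an ethoxy group, C4 a methyl group, and C5 and C13 one hydrogen each. C12 and C10 are adjacent ring methylene carbons: C12 holds H12 and a second hydrogen, C10 holds H10 and a second hydrogen. The alkyne `[CH:3]#[C:11]Cl` has its triple bond at C3-C11, with chlorine on C11 and one hydrogen on C3. H12 passes from C12 to C3, and H10 passes from C10 to C11. In the ring, C12-C10, C12-C5, C10-C13 and C2-C4 gain double-bond character, while C2-C5 and C13-C4 lose part of theirs. What is new in `CCO[c:2]1[cH:5][cH:12][cH:10][cH:13][c:4]1C` is the benzene ring, where C12 and C10 bear one hydrogen each. In `[CH2:3]=[CH:11]Cl`, chloroethene, C3-C11 is a double bond, C3 bears two hydrogens, and C11 bears chlorine and the former H10. The two barriers are taken from the separated molecules; one level serves throughout, B3LYP-D3(BJ)/def2-SVP, for geometries and harmonic frequencies too; free energies are for ideal gases at 1 atm each, 298.15 K; in this class two molecules meet at the saddle point. A free energy of activation holds more than the electronic barrier: the changes in zero-point energy and thermal enthalpy, and the entropy change times minus the temperature. The electronic barrier of this step, 22.2 kcal/mol, becomes 29.7 kcal/mol in free energy: the correction amounts to +7.5 kcal/mol. At the saddle point the two partners travel and tumble as one body; the free motion that is lost shows in the entropy term, +10.9 kcal/mol by itself. +7.6 kcal/mol is the median correction over 46 of the class's steps, and +7.1 kcal/mol to +9.1 kcal/mol holds four in five of them; the step told here lies inside that range. With 7.6 kcal/mol added, the electronic barrier met the barrier in free energy within 1.5 kcal/mol in at least four of five counted steps; the same serves for a further step of the class. Tried on this step: 22.2 kcal/mol and 7.6 kcal/mol add up to 29.8 kcal/mol; the calculation gives 29.7 kcal/mol: 0.1 kcal/mol off, inside the margin.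

How often such an estimate holds was counted on some computed cases of the class; for further cases it may hold less often.

B3LYP-D3(BJ)/def2-SVP puts this step's electronic barrier too low: on the same geometries ωB97M-V/def2-TZVP gives 33.1 kcal/mol.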